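On seeing `c1(c(C(=O)N)c([cH:9][cH:5][c:6]1OC[C@@H]1Oc2c(OC1)ccc(Cl)c2)F)F.F[C:1](F)F>>C([C@H]1COc2c(O1)cc(Cl)cc2)O[C:6]1[C@H:5]([CH:9]C(=C(C=1F)C(N)=O)F)[C:1](F)(F)F`, the forecaster thought of an electrophilic radical seeking a ring carbon that carries only a hydrogen.

What happens here is an attack of a small carbon radical at a carbon of a six-membered aromatic ring.

Which bonds change? The ring carbon C5 carries a hydrogen and is bonded to C9 and C6, and C6 bears the ether oxygen. C5-C1 forms, and C9-C5 and C5-C6 each drop to a single bond as drawn. In the product, C5 bears the hydrogen and the trifluoromethyl group.

How high should the barrier be? The forecaster reasoned that the alkoxy oxygen should donate electron density into the ring and suit the radical. It thought that the neighbouring alkoxy-bearing carbon should also help, with partial charge moving from the ring to the trifluoromethyl group. Against this, the two ring fluorines and the carboxamide group were expected to withdraw electron density, although their pull on the ring should be softened by the lone pairs of the fluorines. The forecaster judged that a lone hydrogen on the attacked carbon should offer little obstruction. It reasoned from addition to plain benzene and expected the net effect here to leave the barrier about the same or slightly lower.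

How long should the new bond be at the saddle point? The forecaster argued that a very reactive radical should give an early transition state. It expected the forming bond to remain long and expected the ring carbon to have only begun to pyramidalise.

Now for the calculation. The zero is the isolated molecules, in gas-phase electronic energy. Energies and structures stem from OrbMol v2, which is a neural network potential.

What is the height of the barrier? This addition has a 2.8 kcal/mol barrier. The blind guess of 3.0 kcal/mol for the barrier lies 0.2 kcal/mol over the calculated value. The step as a whole comes with a reaction energy of -23.0 kcal/mol, between the separate, relaxed molecules of both sides. The path began from a single initial conformer.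

What happens in the ring? The calculation finds C9-C5 of length 1.39 Å in the path's first minimum beside C5-C6 measuring 1.39 Å at the reactant end. Next stand C9-C5 measuring 1.42 Å at the transition state and C5-C6 measuring 1.41 Å at the saddle point. Then come C9-C5 measuring 1.50 Å at the end of the path and C5-C6 measuring 1.50 Å at the product end of the path.

What of the new bond? The structures show a C5-C1 distance of 1.54 Å at the product end of the path and C5-C1 measuring 2.19 Å at the transition state. The forecast of 2.31 Å for C5-C1 is 0.12 Å longer than the calculated value. The potential aims to copy ωB97M-V in def2-TZVPD. To match DFT on steps of this kind, the energy of the separated reactants was raised by four tenths of a kcal/mol.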